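The bonds at stake in `[H]/N=[C:6]1/O[NH:8][C:5](=O)[CH:9]1C>>C[CH:9]=[C:5]=O.[H]/N=[C:6]1/O[NH:8]1` are N8-C6, C9-C6, N8-C5 and C9-C5. In this step, as in every member of its class, a carbon-nitrogen bond forms, a carbon-carbon bond breaks, a carbon-nitrogen bond breaks and a carbon-carbon single bond becomes a double bond; the members are steps that start from one molecule, all from two public data sets and recomputed here. Membership goes by the changing bonds and by which of them share an atom, not by what else the molecule bears; the largest member has 10 non-hydrogen atoms.

Drawn out, the starting material is a five-membered ring made of C6, the ring oxygen, N8, C5 and C9. The ring oxygen and N8 are direct neighbours, and N8 carries one hydrogen. C5 is a carbonyl carbon, so N8-C5 is the amide link of the ring. C9 carries one hydrogen and a methyl group. C6 carries the ring oxygen and, outside the ring, a double bond to an imine nitrogen with its own hydrogen. One molecule goes in and two come out. C9-C6 breaks and N8-C5 breaks, which opens the ring at two places. N8-C6 forms, a new bond from the ring nitrogen to the imine carbon. C9-C5 rises to a double bond. At the saddle point the reacting atoms N8, C6, C9 and C5 form a ring of four atoms. One product is methylketene, with C5 now double bonded to both C9 and its oxygen. The other is a new three-membered ring of C6, N8 and the oxygen.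

Measured from the minimum at the reactant end of the path, the two barriers share one level, B3LYP-D3(BJ)/def2-SVP in the gas phase, which also gave geometries and harmonic frequencies; in this class one molecule passes through the saddle point. Zero-point energy is what a molecule's vibrations keep at absolute zero; a barrier takes in its change from starting point to saddle point. This step has an electronic barrier of 97.7 kcal/mol; with zero-point energy it stands at 93.8 kcal/mol: a correction of -3.9 kcal/mol. 387 of this class's steps give a median correction of -2.6 kcal/mol; their middle four fifths span -3.4 kcal/mol to -1.6 kcal/mol; the step told here lies under that range. The rule to carry over: electronic barrier less 2.6 kcal/mol gives the barrier with zero-point energy, within 1.0 kcal/mol for at least four in five counted steps. Checked on this step itself: 95.1 kcal/mol from the rule, 93.8 kcal/mol from the calculation, a distance of 1.3 kcal/mol, outside the margin.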